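A: Read the drawn reactant, `C/[N:1]=[C:9](\O)[NH:3][CH:4](C)C`. C9 bears a hydroxyl group and two nitrogens. N1 is doubly bonded to C9 and bears a methyl group. N3 is singly bonded to C9 and bears a hydrogen and C4, the central carbon of an isopropyl group.

B: And the product, `[H]/[N:3]=[C:9](\O)[N:1](C)[CH:4](C)C`?

A: There N1 bears the methyl group and C4, and N3 keeps only its hydrogen. C4-N1 forms and C4-N3 breaks. As drawn, N3-C9 rises to a double bond and C9-N1 drops to a single bond. The hydroxyl group is bonded to C9 on both sides.

B: So the reacting atoms C4, N1, C9 and N3 make a ring of four at the saddle point. What would one expect of it from the structures alone?

A: The forecaster pictured C4 bound weakly to both nitrogens at once. It reasoned that an alkyl shift through such a small ring should be costly, and that positive charge should build on C4. The forecaster thought the secondary isopropyl carbon would bear that charge better than a primary one would, and that the hydroxyl group would help the nitrogen-carbon-nitrogen unit bear the negative charge. The barrier was expected to be high all the same.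

B: And the two partial bonds?

A: The forecaster argued that a step between isomers of nearly equal energy should have an almost symmetric geometry with both contacts long. It expected C4-N3 to be the somewhat shorter contact, and it expected that bond's order to have dropped further than the new bond's order would have grown.

B: Then the distances at the saddle point.

A: The calculation gives 2.33 Å for C4-N1 and 2.30 Å for C4-N3 at the transition state. On the forming contact: the forecast of 2.15 Å for C4-N1 is 0.18 Å shorter than the calculated value. On the breaking contact: the forecast of 2.05 Å for C4-N3 is 0.25 Å shorter than the calculated value.

B: Lengths alone do not say how far each bond has come. What do the bond orders mean here?

A: For definitions, bond orders are Wiberg bond orders in the IAO basis and charges are IAO charges, at B3LYP-D3(BJ)/def2-SVP on the data set's geometries. The calculation gives a C4-N1 bond order of 0.32 at the transition state and a C4-N3 bond order of 0.31. On how far each has come: C4-N1 stands at 33% of its change in bond order, and C4-N3 stands at 68% of its change in bond order.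

B: Which of the two is further along, then?

A: On the two changing bonds: the blind forecast that C4-N3 would be further along than C4-N1 at the transition state holds: at the transition state, C4-N3 is further along than C4-N1. On the average, the two forming and breaking bonds have made 50% of their change in bond order on average at the transition state, and the saddle point is central.

B: What of the two bonds inside the nitrogen-carbon-nitrogen unit?

A: The calculation finds an N3-C9 bond order of 1.41 at the transition state and a C9-N1 bond order of 1.47.

B: The forecaster spoke of charge on C4. Where does the charge sit?

A: The calculation puts a charge of 0.12 e on C4, with a charge of -0.59 e on N3 and a charge of -0.40 e on N1.

B: Now the energies. By what convention?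

A: On that, what follows is electronic energy at B3LYP-D3/TZVP in the gas phase wherever nothing else is named, with each barrier counted from the reactant as the data set optimised it on its own. The RGD1 data set gives the energies, at B3LYP-D3/TZVP; ours, on the set's geometries, are the bond orders and charges, at B3LYP-D3(BJ)/def2-SVP; the set assigned the saddle point to this reaction with a trained classifier, and it reports no path followed from it at a DFT level.

B: How high is the barrier?

A: The calculation gives a 69.0 kcal/mol barrier in electronic energy at B3LYP-D3/TZVP in the gas phase (above the reactant as the data set optimised it on its own). On that height: the blind forecast of 52.0 kcal/mol for the barrier in electronic energy at B3LYP-D3/TZVP in the gas phase (above the reactant as the data set optimised it on its own) lies 17.0 kcal/mol under the calculated value.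

B: How do the two sides compare?

A: The calculation gives a -2.6 kcal/mol reaction energy in electronic energy at B3LYP-D3/TZVP in the gas phase (between the molecules of the two sides, each as the data set optimised it on its own).

B: And the way back?

A: For the back reaction the calculation gives a reverse barrier in electronic energy at B3LYP-D3/TZVP in the gas phase (above the product as the data set optimised it on its own) that comes to 71.6 kcal/mol.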